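`[H]/N=[CH:8]/[C:1](=C)C.C[NH:3]N`

To make H3-C8 and N3-C1 and to break N3-H3 and C1-C8 in `[H]/N=[CH:8]/[C:1](=C)C.C[NH:3]N>>C=[C:1](C)[N:3](C)N.N=[CH2:8]`: what does this step do to its two molecules, and where does its barrier stand among steps of its kind? A carbon-hydrogen bond forms, a carbon-nitrogen bond forms, a carbon-carbon bond breaks and a hydrogen-nitrogen bond breaks: this step and the other members of its class, steps that start from two molecules, taken from a public data set and computed anew, share this pattern of bonds. In the steps of one class the same bonds change and the same ones share an atom; the members have at most 10 non-hydrogen atoms. One reactant, `[H]/N=[CH:8]/[C:1](=C)C`, is an imine. Its carbon C8 bears one hydrogen, a double bond to a nitrogen that carries a hydrogen, and a single bond to C1. C1 bears a methyl group and a methylene end joined to it by a double bond. The other reactant, `C[NH:3]N`, is methylhydrazine: N3 bears a methyl group, an amino group and the hydrogen H3. C1-C8 lies in the imine and N3-H3 in the hydrazine, while each of the two new bonds joins an atom of one molecule to an atom of the other. At the saddle point C1, C8, H3 and N3 form a ring of four atoms. In the product `C=[C:1](C)[N:3](C)N`, the new N3-C1 bond gives C1 a nitrogen in place of C8, and N3 now bears C1 in place of H3. In the second product, `[CH2:8]=N`, the new H3-C8 bond gives C8 a second hydrogen in place of C1. On geometries from B3LYP-D3(BJ)/def2-SVP throughout: electronic energies in the gas phase, with barriers from the separated molecules. From B3LYP-D3(BJ)/def2-SVP to ωB97M-V/def2-TZVP this step's barrier goes from 78.7 kcal/mol to 82.0 kcal/mol: by +3.3 kcal/mol. For that change the class's median is +7.3 kcal/mol over 90 steps computed alike; eight of ten lie between +3.6 kcal/mol and +8.7 kcal/mol; this step lies under the lower end of that span. In eight of ten or more of these steps the class's median, added to the barrier at B3LYP-D3(BJ)/def2-SVP, gave the barrier at ωB97M-V/def2-TZVP to within 3.7 kcal/mol: on a next step of the class computed alike allow for that much. With nothing added this step's barriers at B3LYP-D3(BJ)/def2-SVP and at ωB97M-V/def2-TZVP lie 3.3 kcal/mol apart; once the median is added the distance is 4.0 kcal/mol (the sum: 86.0 kcal/mol): outside the allowance; for this one step adding the median widens the miss. This step belongs to the 90 steps counted.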